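What can be said about this barrier before anything is computed for this molecule? Start with the drawings. The reactant `C/[N:5]=[C:9](\O)[C:1](=O)[OH:6]` is an open chain. The nitrogen N5 carries a methyl group and is drawn with a double bond to C9. C9 bears a hydroxyl group and is joined to the acid carbon C1, which holds its own doubly bonded oxygen and the hydroxyl oxygen O6. The product `C[N:5]1[C:1](=O)[C:9]1(O)[OH:6]` is a ring of three atoms, N5, C1 and C9. To get there, C1-N5 forms and closes the ring. The hydroxyl oxygen moves from one carbon to its neighbour: C1-O6 breaks and C9-O6 forms. C9-N5 drops to a single bond. The four reacting atoms N5, C9, C1 and O6 make up a ring of four at the transition state.

With the bond changes in hand, one can look for relatives with the same changes.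

What makes these reactions one class: C1-N5 and C9-O6 form, C1-O6 breaks, and C9-N5 changes its bond order; one reactant molecule; the RGD1 data set, computed anew at B3LYP-D3(BJ)/def2-SVP. Nothing else is shared by rule. The numbers of the class are counted over 47 of the reactions of this class from the RGD1 data set that we have computed anew, each with a path of our own that joins its two ends.

For what comes next, energies are given in electronic energy at ωB97M-V/def2-TZVP//B3LYP-D3(BJ)/def2-SVP in the gas phase, unless something else is named, and a barrier is counted from the minimum at the reactant end of the path. How high do the relatives sit? The collection has a median barrier of the class of 63.2 kcal/mol in electronic energy above the minimum at the reactant end of the path. Toward its upper end stands a 90th-percentile barrier of the class of 82.3 kcal/mol.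

What does that background say for our chain? Here the class card's estimate of 62.8 kcal/mol for the barrier in electronic energy above the minimum at the reactant end of the path at ωB97M-V/def2-TZVP//B3LYP-D3(BJ)/def2-SVP in the gas phase, made without this reaction, came out 16.7 kcal/mol too low. How good is this way of estimating over the whole collection? Testing it on itself yields a mean absolute error of 12.3 kcal/mol for the card's own estimate of the barrier in electronic energy (the median of the other members), each member left out in turn. In the same test, for 2% of the members the left-out estimate lies within two kcal/mol of the calculated barrier.

Now the molecule's own energies. The path through the saddle point has a barrier of 79.5 kcal/mol in electronic energy above the minimum at the reactant end of the path at ωB97M-V/def2-TZVP//B3LYP-D3(BJ)/def2-SVP in the gas phase. The small ring at its end comes with a reaction energy of 35.4 kcal/mol in electronic energy between the minima at the two ends of the path at ωB97M-V/def2-TZVP//B3LYP-D3(BJ)/def2-SVP in the gas phase.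

The lengths remain. How do the three changing bonds stand at the top of the path, and how near does the background come for them? Among the relatives the calculations have a median C1-N5 length of 2.21 Å at the transition states of the class and a median C1-O6 length of 2.18 Å. The ring-closing contact also shows a 10th-percentile C1-N5 length of 1.50 Å. For this molecule's ring closure, the class card's estimate of 2.21 Å for C1-N5 at the transition state, made without this reaction, came out 0.06 Å too long. For the arriving oxygen, the class card's estimate of 1.72 Å for C9-O6 at the transition state, made without this reaction, came out 0.02 Å too long. For the bond the oxygen leaves, the class card's estimate of 2.18 Å for C1-O6 at the transition state, made without this reaction, came out 0.04 Å too long. The optimised saddle point itself has lengths of 2.15 Å for C1-N5 and 1.70 Å for C9-O6 and 2.14 Å for C1-O6 at the transition state.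

Which of the three bonds has come furthest there? A word on the yardstick: by bond order is meant the Wiberg bond order in the IAO basis, at B3LYP-D3(BJ)/def2-SVP. By that yardstick, at the transition state, C1-O6 is further along than C9-O6, and C9-O6 is further along than C1-N5 at the transition state. Where along the path does the saddle point lie? In the calculation, the transition state is central.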